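`[CH2:7]=[S+:6][O-:5].CC(C)C(=O)[CH:2]=[CH2:4]`

Which bonds does this step make and lose, between which labelled atoms, and what stands at those atoms on each side? A carbonyl group sits directly on C2, the inner carbon of the double bond C4-C2, and the carbon of that carbonyl group bears an isopropyl group, while C4 is an unsubstituted methylene end. In the partner, C7 is a methylene end double-bonded to S6; S6 carries a formal positive charge, and O5, bonded to S6, carries a formal negative charge. The reaction as drawn is `[CH2:7]=[S+:6][O-:5].CC(C)C(=O)[CH:2]=[CH2:4]>>CC(C)C(=O)[C@H:2]1[O:5][S:6][CH2:7][CH2:4]1`. The step drawn here, read from left to right, is a 1,3-dipolar cycloaddition of a sulfine (a thiocarbonyl oxide) to an alkene. The two molecules on the left are the sulfine `[CH2:7]=[S+:6][O-:5]` and the isopropyl vinyl ketone `[CH2:4]=[CH:2]C(=O)C(C)C`; the one molecule on the right is the product `CC(C)C(=O)[C@@H:2]1[CH2:4][CH2:7][S:6][O:5]1`. Two bonds form: C7-C4 joins the two methylene ends, and O5-C2 joins the oxygen to the carbon that bears the carbonyl group. C7-S6 drops to a single bond, and C4-C2 drops to a single bond. The product side carries neither formal charge. Its ring holds five atoms: C2, O5, S6, C7 and C4. The carbonyl group stands on ring atom C2, which is drawn as a stereocentre with one hydrogen and has O5 as its new neighbour. Energies, geometries and harmonic frequencies alike come from B3LYP-D3(BJ)/def2-SVP, gas phase; the class is one in which two molecules become one; the two reaction energies told here are taken between the separate, relaxed molecules of the two sides, as the product side's energy less the reactant side's. This step has an electronic reaction energy of -47.1 kcal/mol; with zero-point energy it stands at -42.0 kcal/mol: a correction of +5.1 kcal/mol. Every vibration keeps some energy even at absolute zero, its zero-point energy; where two molecules join, part of their translation and rotation turns into new vibrations, which add to the product side's zero-point energy. Taking every class together, over 22,029 computed steps in which two molecules become one, none larger than 28 non-hydrogen atoms, around a median of +4.5 kcal/mol, four in five of the corrections lie from +3.4 kcal/mol to +5.6 kcal/mol; a step of an unknown class can go by this: add 4.5 kcal/mol to its electronic reaction energy, give or take 1.1 kcal/mol. That margin comes from the classes counted, most of them cycloadditions, and holds less often outside them. The 512 steps counted for this class have their median correction at +4.7 kcal/mol, and four in five of the corrections lie between +4.3 kcal/mol and +5.1 kcal/mol; the step told here stands at the upper end of that range. Knowing the class sharpens the estimate: add 4.7 kcal/mol to the electronic reaction energy of a further step to reach the one with zero-point energy, margin 0.4 kcal/mol, as far as that range reaches from the median; it is the correction's spread that the margin measures: how accurate the reaction energy is at this level is another matter. Worked on this step, the rule by the count of molecules gives -42.6 kcal/mol; computed: -42.0 kcal/mol; 0.6 kcal/mol apart, inside the count's margin of 1.1 kcal/mol. With the class's median instead, -47.1 kcal/mol plus 4.7 kcal/mol makes -42.4 kcal/mol, 0.4 kcal/mol away from the computed -42.0 kcal/mol, inside the class's margin of 0.4 kcal/mol; of the two the class's rule lands nearer. The def2-SVP basis is too small for the bonds of oxidised sulfur. B3LYP-D3(BJ)/def2-SVP puts this step's electronic reaction energy too low: on the same geometries ωB97M-V/def2-TZVP gives -37.4 kcal/mol.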